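`CC[C@@H]1[C@@H](C(=O)OC)[C@:8]2(C)[N:9]=[N:7][C@H:6]1[N:1]=[N:3]2>>CC[C@@H]1[C@@H](C(=O)OC)[C:8](C)=[N:9][N:7]=[CH:6]1.[N:1]#[N:3]`

`COC(=O)[C@@H]1[C@@H](OC)[C@H:6]2[N:7]=[N:9][C@:8]1(C)[N:3]=[N:1]2>>COC(=O)[C@@H]1[C@@H](OC)[CH:6]=[N:7][N:9]=[C:8]1C.[N:1]#[N:3]`

One class holds both reactions shown: taken from left to right as drawn, either one is a retro-Diels-Alder loss of dinitrogen from the bridged adduct of an azine and an alkene or allene.

One group is changed: an ethyl group in the ethyl member, a methoxy group in the methoxy member, on the same ring carbon. On the left-hand side of each reaction stands one bridged molecule. Its two bridgehead carbons, C6 and C8, are linked by three bridges of two atoms each: N7 and N9 in the first, N1 and N3 in the second, and in the third a pair of carbons, one bearing the changed group and the other the ester group. On the right-hand side stand two molecules: dinitrogen, made up of N1 and N3, and a six-membered ring of C6, N7, N9, C8 and the pair of carbons.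

The same bonds change in both members. C8-N3 breaks, and N1-C6 breaks. C8-N9 rises to a double bond, and C6-N7 rises to a double bond. N7-N9 drops to a single bond. N3-N1 ends as the triple bond of dinitrogen. No pair of atoms is newly joined.

The changed group stands on none of these atoms. On the left-hand side, its carbon is bonded to the bridgehead C6, which places the group next to an atom whose bonds change. On the right-hand side, its carbon is bonded to C6 again, and C6 is there the doubly bonded ring carbon that carries one hydrogen.

Lower means more negative or less positive, and a lower member is named only where the two differ by more than 1.0 kcal/mol; at neither level is a structure relaxed again: reactants and products stand as optimised at B3LYP-D3(BJ)/def2-SVP; a reaction energy is, for both members, the difference between the separate, relaxed molecules of the two sides, left-hand side subtracted from right-hand side; what is compared throughout is the electronic reaction energy in the gas phase.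

At B3LYP-D3(BJ)/def2-SVP, -32.2 kcal/mol is computed as the reaction energy of the ethyl member, -33.2 kcal/mol as that of the methoxy member; with a difference of 1.0 kcal/mol no lower member is named.

At ωB97M-V/def2-TZVP the reaction energy of the ethyl member is -35.5 kcal/mol and that of the methoxy member -37.1 kcal/mol; the difference comes to 1.6 kcal/mol, and the lower value belongs to the methoxy member.

Run the methoxy member's reaction forwards and the ethyl member's backwards, on paper: the energy of that exchange is the methoxy member's reaction energy less the ethyl member's.

The shifts from B3LYP-D3(BJ)/def2-SVP to ωB97M-V/def2-TZVP are -3.3 kcal/mol (the ethyl member) and -3.9 kcal/mol (the methoxy member); the difference was -1.0 kcal/mol and becomes -1.6 kcal/mol: a change of 0.6 kcal/mol.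

For 416 counted pairs from 385 reactions of the class, a pair's difference changes by a median of 0.2 kcal/mol, against 3.1 kcal/mol for a reaction energy alone, both as sizes; in eight pairs out of ten the change is 0.5 kcal/mol or less; a lower member can be named at B3LYP-D3(BJ)/def2-SVP in 191 pairs: at ωB97M-V/def2-TZVP the same member is lower in 168, the other in none, and the call is too close in 23; this pair was itself counted for the class.

On a further pair from this class, take the difference at ωB97M-V/def2-TZVP to be its value at B3LYP-D3(BJ)/def2-SVP: within 0.5 kcal/mol of that value eight times out of ten; of the 191 ranked pairs the ranking survives in 168; single reaction energies are shifted at least twice as much, 3.1 kcal/mol against 0.2 kcal/mol in the median; the accuracy of either level is not what these counts test.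

Carried over unchanged, this pair's difference would be off by 0.6 kcal/mol, outside the 0.5 kcal/mol allowed; at B3LYP-D3(BJ)/def2-SVP no lower member can be named, while at ωB97M-V/def2-TZVP the methoxy member lies lower.

How often such an estimate holds was counted on some computed cases of the class; for further cases it may hold less often.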